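`C=[C:1](N)/[C:2](=[CH:3]/C)[NH2:5]>>C=[C:1](N)[CH:3](C)[C-:2]=[NH2+:5]` sets out the step. The reactant is a conjugated diene with an amino group on each inner carbon, a terminal methylene end and a methyl group at the other end. In the product the aminovinyl group sits on the methyl-bearing carbon, and a carbon drawn with a negative formal charge is doubly bonded to a positively charged nitrogen. C1-C3 forms and C2-C1 breaks.

The IAO charges on the labelled atoms, at B3LYP-D3(BJ)/def2-SVP, in e, each at the reactant end of the path, at the transition state and at the product end: N5 -0.50, -0.46, -0.32; C2 0.09, -0.13, -0.15; C1 0.12, 0.16, 0.14; C3 -0.20, -0.06, -0.11.

C2 is the amino-bearing carbon of the propenyl part, drawn neutral in the reactant and with the negative formal charge in the product; in the calculation, the largest shift toward negative charge among the labelled atoms on the way to the transition state is C2's: 0.22 e. C3 is the neighbouring alkene carbon, which carries the methyl group and one hydrogen, and among the labelled atoms C3 has become more positive by 0.14 e on the way to the transition state, more than any other. Most of the shift in charge on the labelled atoms is done by the transition state.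

Once more in the order reactant end of the path, transition state, product end, the bonds that change have these Wiberg orders (IAO basis, at B3LYP-D3(BJ)/def2-SVP): C1-C3 0.01, 0.54, 0.97; C2-C1 1.01, 0.62, 0.01; C2-N5 1.10, 1.25, 1.69; C2-C3 1.76, 1.30, 1.03.

C1 is the carbon of the aminovinyl group that bears the amino group and the methylene end, and at the transition state it forms a three-membered ring with C2 and C3, while N5 stands outside that ring. For the migration of this group from C2 to C3, among the bonds that form or break the one furthest along at the transition state is C1-C3, which forms, at 55% of its change in bond order; the one least far along is C2-C1, which breaks, at 39%. C2 is the end of three changing bonds and C3 of two. The Wiberg orders of an atom's own changing bonds, summed at the reactant end of the path, then at the transition state, then at the product end: C2 (C2-C1, C2-N5 and C2-C3): 3.87, 3.17, 2.73, with a value at the transition state that is neither its lowest nor its highest by as much as 0.10; C3 (C1-C3 and C2-C3): 1.77, 1.84, 2.00, with a value at the transition state that is neither its lowest nor its highest by as much as 0.10.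

For the shift of the aminovinyl group the computed path has a barrier of 69.8 kcal/mol in electronic energy above the minimum at the reactant end of the path at ωB97M-V/def2-TZVP//B3LYP-D3(BJ)/def2-SVP in the gas phase.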